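`CC[N:6]=[N+:1]=[N-:9].C=CC(=O)[CH:5]=[CH2:4]`

The ring in which the bonds change has five atoms at the saddle point: N6, N1 and N9 from one molecule, C4 and C5 from the other. The reaction as drawn is `CC[N:6]=[N+:1]=[N-:9].C=CC(=O)[CH:5]=[CH2:4]>>C=CC(=O)[C@@H:5]1[N:9]=[N:1][N:6](CC)[CH2:4]1`. As drawn, from left to right, this step is a 1,3-dipolar cycloaddition of an azide to an alkene.

Which bonds does the drawing demand? N6 carries the ethyl group and N9 is the terminal nitrogen of the chain. C4 is the methylene end of the reacting double bond, and C5 bears the carbonyl group. Two bonds form, N6-C4 and N9-C5. C4-C5 drops to a single bond, and N6-N1 drops to a single bond. The second carbon-carbon double bond, on the other side of the carbonyl group, stays as drawn.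

At which level was this saddle point found? The saddle point and the minima on both sides were optimised at B3LYP-D3(BJ)/def2-SVP, and each further level is a single point on those geometries. The setting, unless another is named: electronic energy, B3LYP-D3(BJ)/def2-SVP, the gas phase, with a barrier measured from the separated molecules.

Three questions are open. How far does the barrier shift on going to each further level? What value does it take at each? What reaction energy belongs to each?

Take the shifts in turn. What does PBE0-D3(BJ)/def2-SVP, with the basis set of the geometry, do to the barrier? From B3LYP-D3(BJ)/def2-SVP to PBE0-D3(BJ)/def2-SVP//B3LYP-D3(BJ)/def2-SVP the barrier, counted from the separated molecules, moves by 0.7 kcal/mol: the two values count as about the same; both barriers are in electronic energy in the gas phase.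

And PBE0-D3(BJ)/def2-TZVP, the same functional with the other basis set? From B3LYP-D3(BJ)/def2-SVP to PBE0-D3(BJ)/def2-TZVP//B3LYP-D3(BJ)/def2-SVP the barrier, counted from the separated molecules, rises by 3.0 kcal/mol; both barriers are in electronic energy in the gas phase.

Two further functionals stand on that second basis set. What does ωB97M-V/def2-TZVP do? From B3LYP-D3(BJ)/def2-SVP to ωB97M-V/def2-TZVP//B3LYP-D3(BJ)/def2-SVP the barrier, counted from the separated molecules, rises by 5.9 kcal/mol; both barriers are in electronic energy in the gas phase. And M06-2X/def2-TZVP? From B3LYP-D3(BJ)/def2-SVP to M06-2X/def2-TZVP//B3LYP-D3(BJ)/def2-SVP the barrier, counted from the separated molecules, rises by 7.5 kcal/mol; both barriers are in electronic energy in the gas phase.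

What are the barriers themselves, in the same order? The reference point is a 6.0 kcal/mol barrier in electronic energy above the separated molecules at B3LYP-D3(BJ)/def2-SVP in the gas phase. Beside it stands a 5.3 kcal/mol barrier in electronic energy above the separated molecules at PBE0-D3(BJ)/def2-SVP//B3LYP-D3(BJ)/def2-SVP in the gas phase. Next in line comes a 9.0 kcal/mol barrier in electronic energy above the separated molecules at PBE0-D3(BJ)/def2-TZVP//B3LYP-D3(BJ)/def2-SVP in the gas phase. The third single point yields an 11.9 kcal/mol barrier in electronic energy above the separated molecules at ωB97M-V/def2-TZVP//B3LYP-D3(BJ)/def2-SVP in the gas phase. The fourth yields a 13.5 kcal/mol barrier in electronic energy above the separated molecules at M06-2X/def2-TZVP//B3LYP-D3(BJ)/def2-SVP in the gas phase.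

What separates the two ends of the path, level by level? The series opens with a reaction energy of -28.2 kcal/mol in electronic energy between the separate, relaxed molecules of the two sides at B3LYP-D3(BJ)/def2-SVP in the gas phase. Second stands a reaction energy of -36.4 kcal/mol in electronic energy between the separate, relaxed molecules of the two sides at PBE0-D3(BJ)/def2-SVP//B3LYP-D3(BJ)/def2-SVP in the gas phase. Third comes a reaction energy of -31.3 kcal/mol in electronic energy between the separate, relaxed molecules of the two sides at PBE0-D3(BJ)/def2-TZVP//B3LYP-D3(BJ)/def2-SVP in the gas phase. Fourth comes a reaction energy of -30.7 kcal/mol in electronic energy between the separate, relaxed molecules of the two sides at ωB97M-V/def2-TZVP//B3LYP-D3(BJ)/def2-SVP in the gas phase. The series closes with a reaction energy of -27.7 kcal/mol in electronic energy between the separate, relaxed molecules of the two sides at M06-2X/def2-TZVP//B3LYP-D3(BJ)/def2-SVP in the gas phase.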